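`N/[C:3](=[N:4]/O)[C:5](=[O:1])[NH:9]O`

N9-N4 has to form. N9-C5 has to break. That is the core of it, and I write the step down to keep the labels straight: `N/[C:3](=[N:4]/O)[C:5](=[O:1])[NH:9]O>>N[C:3]([N:4](O)[NH:9]O)=[C:5]=[O:1]`.

I start from `N/[C:3](=[N:4]/O)[C:5](=[O:1])[NH:9]O`. C3 carries an amino group and is double-bonded to N4, which bears a hydroxyl group. C3 is also joined to the carbonyl carbon C5, and C5 holds O1 and the nitrogen N9. N9 has its own hydroxyl group and one hydrogen.

Now I move N9. It leaves C5 and lands on N4. C3-N4 drops to a single bond. C5-C3 rises to a double bond. C5 keeps its double bond to O1, so C5 ends up with two double bonds and nothing else attached. That gives me `N[C:3]([N:4](O)[NH:9]O)=[C:5]=[O:1]`.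

Which atoms take part at the saddle point? N9, C5, C3 and N4. At the saddle point the reacting atoms form a ring of four atoms. I commit to that.

The saddle point and the minima on both sides were optimised at B3LYP-D3(BJ)/def2-SVP. Every other level is a single point on those structures.

What is open now? How high is the barrier? How much does the number move when the level changes? How does the reaction energy come out at each level?

I need a convention for energies, and here it is: unless something else is named, an energy here is an electronic energy at B3LYP-D3(BJ)/def2-SVP in the gas phase, and a barrier is counted from the minimum at the reactant end of the path.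

Barriers come next, one level after another. In the calculation, keeping the structures of the saddle point and of the minima on both sides as B3LYP-D3(BJ)/def2-SVP gave them, the barrier in electronic energy above the minimum at the reactant end of the path in the gas phase is 83.0 kcal/mol at B3LYP-D3(BJ)/def2-SVP, 83.2 kcal/mol at B3LYP/def2-SVP and 87.8 kcal/mol at M06-2X/def2-TZVP.

Then the reaction energies, same order of levels. The geometry's own level yields a reaction energy in electronic energy between the minima at the two ends of the path at B3LYP-D3(BJ)/def2-SVP in the gas phase that comes to 64.7 kcal/mol. I move on to the next level and find a reaction energy in electronic energy between the minima at the two ends of the path at B3LYP/def2-SVP//B3LYP-D3(BJ)/def2-SVP in the gas phase that comes to 64.4 kcal/mol. The third level has a reaction energy in electronic energy between the minima at the two ends of the path at M06-2X/def2-TZVP//B3LYP-D3(BJ)/def2-SVP in the gas phase that comes to 59.5 kcal/mol.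

Now the shifts of the barrier. For the second level, set against B3LYP-D3(BJ)/def2-SVP, B3LYP/def2-SVP//B3LYP-D3(BJ)/def2-SVP moves the barrier, counted from the minimum at the reactant end of the path, by 0.3 kcal/mol, which counts as about the same, both in electronic energy in the gas phase. For the third level, set against B3LYP-D3(BJ)/def2-SVP, M06-2X/def2-TZVP//B3LYP-D3(BJ)/def2-SVP raises the barrier, counted from the minimum at the reactant end of the path, by 4.9 kcal/mol, both in electronic energy in the gas phase.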